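`C[CH:7]=[N+:2]=[N-:9].CO[C:4]#[C:6]C>>CO[C:4]1=[C:6](C)[N:9]=[N:2][C@H:7]1C`

`C[CH:7]=[N+:2]=[N-:9].C[C:6]#[C:4]C(F)(F)F>>C[C@@H:7]1[N:2]=[N:9][C:6](C)=[C:4]1C(F)(F)F`

Read from left to right, both reactions drawn here are of one class: each is a 1,3-dipolar cycloaddition of a diazo compound to an alkyne.

One group is swapped between the two drawings: the methoxy member carries a methoxy group on C4 of the alkyne, and the trifluoromethyl member carries a trifluoromethyl group on that same carbon. Everything else is shared. The diazo compound in both reactions is diazoethane: C7 holds a methyl group and one hydrogen, N2 is the central nitrogen with the formal plus charge, and N9 is the end nitrogen with the formal minus charge. The alkyne in both has its triple bond between C4 and C6, with a methyl group on C6. Two bonds form, C7-C4 and N9-C6, and no bond breaks as drawn. C7-N2 drops to a single bond, and C4-C6 drops to a double bond. The swapped group sits directly on C4, an atom that takes on one of the new bonds. Each product is a five-membered ring running C7, N2, N9, C6, C4. C7 is the one saturated carbon of that ring, and it still bears its methyl group and its hydrogen.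

The energies at both levels rest on the geometries optimised at B3LYP-D3(BJ)/def2-SVP; gaps of 1.0 kcal/mol or less are left uncalled; for either member a barrier is the height above the separated molecules; electronic energy and the gas phase hold for every barrier here.

The methoxy member comes to a barrier of 15.3 kcal/mol at M06-2X/def2-TZVP, the trifluoromethyl member to one of 11.0 kcal/mol, a gap of 4.3 kcal/mol with the trifluoromethyl member as the lower.

At ωB97M-V/def2-TZVP, the methoxy member has a barrier of 13.6 kcal/mol and the trifluoromethyl member one of 9.7 kcal/mol; between the two lies a gap of 3.9 kcal/mol, the trifluoromethyl member being the lower.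

With the change of level the methoxy member's barrier moves by -1.7 kcal/mol and the trifluoromethyl member's by -1.3 kcal/mol; taken as the trifluoromethyl member's barrier less the methoxy member's, the gap is -4.3 kcal/mol at M06-2X/def2-TZVP and -3.9 kcal/mol at ωB97M-V/def2-TZVP, a move of 0.4 kcal/mol.

With 329 pairs of 315 reactions of this class counted, the sizes of the moves have these medians: 1.7 kcal/mol for a barrier, 0.2 kcal/mol for a gap; for eight of ten gaps the move is 0.5 kcal/mol or less; counted over the 252 pairs whose gap is called at M06-2X/def2-TZVP: the same order at ωB97M-V/def2-TZVP in 239, the other order in none, too close to call in 13; this pair is among those counted.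

Should a further pair of this class come up, take the gap at M06-2X/def2-TZVP as the estimate of the gap at ωB97M-V/def2-TZVP, usually to within 0.5 kcal/mol; a single barrier is another matter: its median move, 1.7 kcal/mol, is at least twice the gap's, 0.2 kcal/mol; these numbers leave aside how near either level comes to the truth.

Worked on this pair: a move of 0.4 kcal/mol, within the 0.5 kcal/mol that eight of ten keep; the trifluoromethyl member has the lower barrier at M06-2X/def2-TZVP and at ωB97M-V/def2-TZVP alike: the order holds.

How often such an estimate holds was counted on some computed cases of the class; for further cases it may hold less often.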